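`FC(F)[C:5]#[N+:2][S-:3].CC/[CH:7]=[CH:6]/C=O`

Take the bonds C5-C6 and S3-C7, which have to be made, and find their atoms in the drawing: `FC(F)[C:5]#[N+:2][S-:3].CC/[CH:7]=[CH:6]/C=O>>CC[C@@H:7]1[S:3][N:2]=[C:5](C(F)F)[C@H:6]1C=O`. The step drawn here, read from left to right, is a 1,3-dipolar cycloaddition of a nitrile sulfide to an alkene. What do you have on the left of the arrow? The nitrile sulfide has C5 triple-bonded to N2 and N2 bonded to S3, and C5 bears a difluoromethyl group. N2 carries a formal positive charge and S3 a formal negative one. Its partner is an aldehyde of five carbons: C6 and C7 share a double bond drawn trans, C6 bears the formyl group and C7 bears an ethyl group. And on the right? You find one molecule with a five-membered ring of one sulfur, one nitrogen and three carbons, and it has no formal charges. Does any atom leave? None does: every atom of the two molecules stands in the product. Which bonds are new? C5-C6 forms, joining the two molecules, and S3-C7 forms as the second new bond. Is anything gone? No bond is lost outright: C5-N2 is drawn double on the right, and C6-C7 drops to a single bond. C6 and C7 are stereocentres in the product, each drawn with a defined configuration. A reaction energy is the difference between the separate, relaxed molecules of the two sides; both levels are run on one set of geometries, from B3LYP-D3(BJ)/def2-SVP; electronic energies in the gas phase are used throughout. For this step the calculation gives a reaction energy of -39.8 kcal/mol at B3LYP/def2-SVP and of -49.1 kcal/mol at B3LYP-D3(BJ)/def2-SVP, a shift of -9.3 kcal/mol. In this class, with 792 steps counted, the shift has its median at -10.1 kcal/mol; -11.9 kcal/mol to -8.1 kcal/mol holds eight of ten; among those counted, this step lies inside that span. Given a further step of the class, take 10.1 kcal/mol off the value at B3LYP/def2-SVP, and the result estimates that step's reaction energy at B3LYP-D3(BJ)/def2-SVP, with a margin of 2.0 kcal/mol (how far that span reaches from its median); the margin is on the shift between the two levels alone, not on how accurate either level is. On this step: -39.8 kcal/mol less 10.1 kcal/mol gives -49.9 kcal/mol; at B3LYP-D3(BJ)/def2-SVP the calculation gives -49.1 kcal/mol, 0.8 kcal/mol away, inside the margin. For steps of this kind the more reliable ωB97M-V/def2-TZVP puts the reaction energy about 8 kcal/mol lower than B3LYP-D3(BJ)/def2-SVP does, which would make it about -57 kcal/mol for this step.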